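One look at `c1ccc(CC[CH2:8][N+:6]#[C-:5])cc1>>c1ccc(CC[CH2:8][C:5]#[N:6])cc1` and the forecaster thought of a single migration. As drawn, from left to right, this step is a rearrangement of an isocyanide to a nitrile.

As drawn, C8 is the methylene end of a three-carbon chain with a phenyl ring at its far end. C8 is bonded to N6, and N6 is triply bonded to the terminal carbon C5, with a formal positive charge on N6 and a formal negative charge on C5. C8-C5 forms and C8-N6 breaks.

What part does the ring play? The forecaster reasoned that C8 would pass from N6 to C5 in one concerted step, through a triangle with C8 bridging the other two atoms. The forecaster judged the phenyl ring too remote to take any real part. It expected the step to behave like that of a simple primary alkyl group.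

What should the climb cost? The forecaster reasoned that the nitrile should be the more stable side. The forecaster argued that a barrier should remain all the same, because C8 would be partly detached from N6 while only weakly attached to C5. The carbon-nitrogen triple bond would also have to bend away from linearity.

How long should the two bonds be at the saddle point? C8-N6 should be stretched beyond its normal single-bond length, and C8-C5 should stay long in the bridged geometry.

Where along the path should the saddle point lie? The forecaster pictured a bridged structure roughly midway. It concluded that the transition state would be central.

What becomes of C8-N6, the bond that breaks? The computed path has C8-N6 measuring 1.42 Å at the reactant end of the path, then C8-N6 measuring 1.89 Å at the transition state. The forecast of 1.85 Å for C8-N6 was 0.04 Å too short, which counts as a hit.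

And the new bond, C8-C5? Here the calculation offers C8-C5 measuring 1.46 Å at the product end of the path and C8-C5 measuring 1.82 Å at the transition state. For this bond, the forecast of 1.95 Å for C8-C5 was 0.13 Å too long, which counts as a hit.

Next comes the bonding itself: bond orders are Wiberg bond orders in the IAO basis and charges are IAO charges, at B3LYP-D3(BJ)/def2-SVP. The saddle point carries a C8-C5 bond order of 0.54 at the transition state and a C8-N6 bond order of 0.43. C8-C5 stands at 49% of its change in bond order, and C8-N6 stands at 58% of its change in bond order. The two forming and breaking bonds have made 54% of their change in bond order on average. On its place along the path, the blind forecast that the transition state would be central holds: the saddle point is central.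

What do the three reacting atoms carry? The nitrogen shows -0.11 e on N6 at the reactant end of the path and -0.22 e on N6 at the transition state. The migrating carbon shows -0.14 e on C8 at the reactant end of the path and -0.12 e on C8 at the transition state. The terminal carbon shows -0.11 e on C5 at the reactant end of the path and -0.09 e on C5 at the transition state.

How much energy does all this take? What follows is electronic energy at ωB97M-V/def2-TZVP on geometries from B3LYP-D3(BJ)/def2-SVP in the gas phase wherever nothing else is named, with each barrier counted from the reactant at its lowest located minimum. For the whole step the calculation gives a reaction energy in electronic energy between the separate, relaxed molecules of the two sides at ωB97M-V/def2-TZVP//B3LYP-D3(BJ)/def2-SVP in the gas phase that comes to -20.5 kcal/mol. The climb to the saddle point comes out as a barrier in electronic energy above the reactant at its lowest located minimum at ωB97M-V/def2-TZVP//B3LYP-D3(BJ)/def2-SVP in the gas phase that comes to 37.9 kcal/mol. The blind forecast of 38.0 kcal/mol for the barrier in electronic energy above the reactant at its lowest located minimum at ωB97M-V/def2-TZVP//B3LYP-D3(BJ)/def2-SVP in the gas phase was 0.1 kcal/mol too high, which counts as a hit.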